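Which bonds change in `CC1([S@H+:7][SiH2-:6])CC1>>CC1([S:7][SiH3:6])CC1`, and how far does its barrier move between two kinds of calculation?

The bond to make is Si6-H7, and the bond to break is S7-H7. The step drawn here, read from left to right, is a shift of a hydrogen from sulfur to silicon in the Lewis adduct of a silylene with a single thiol molecule, the second half of the insertion into the S-H bond, computed in the gas phase.

In the reactant `CC1([SH+:7][SiH2-:6])CC1`, S7 carries a formal positive charge and has three neighbours: H7, Si6 and a ring carbon. Si6 carries a formal negative charge and bears two hydrogens besides its single bond to S7. The ring has three carbon atoms, and its substituted carbon holds a methyl group as well. In the product `CC1([S:7][SiH3:6])CC1`, the new Si6-H7 bond gives Si6 three hydrogens, S7 now bears Si6 and the ring carbon alone, and both formal charges are gone.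

Geometries from B3LYP-D3(BJ)/def2-SVP; on them electronic energies in the gas phase, barriers from the reactant at its lowest located minimum. At B3LYP/def2-SVP this step's barrier is 15.5 kcal/mol, at B3LYP-D3(BJ)/def2-SVP 15.9 kcal/mol: a move by +0.4 kcal/mol. The class's own record, 141 steps computed alike: a median move of +0.7 kcal/mol, eight of ten from -0.7 kcal/mol to +2.0 kcal/mol: this step lies inside that span. The allowance is larger than the size of the class's median move, +0.7 kcal/mol, and carries more weight; on a next step computed alike the B3LYP/def2-SVP barrier and the class's median together estimate the barrier that B3LYP-D3(BJ)/def2-SVP would give, allowance 1.4 kcal/mol: eight of ten or more of the steps counted came within the allowance. The bare distance between this step's two barriers is 0.4 kcal/mol; the median puts the sum at 16.2 kcal/mol, a distance of 0.3 kcal/mol: within the allowance. This step belongs to the 141 steps counted.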